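The reaction as drawn is `C(=O)(N/C=C\C(OC(C)(C)C)=O)[C@@H:1](O)C(C)(CO)C.c12C([N:9]([O:3])C(=O)c1cccc2)=O>>C(C(C)(C)[C:1](O)C(N/C=C\C(OC(C)(C)C)=O)=O)O.C1(=O)[N:9](C(c2ccccc12)=O)[OH:3]`. On the left, C1 of the substrate carries H1, a hydroxyl group, an amide carbonyl and a quaternary carbon. The phthalimide oxyl bears O3 on N9. On the right the former H1 sits on O3, so the C1-H1 bond breaks and the H1-O3 bond forms.

As drawn, the step is a hydrogen atom transfer to the phthalimide N-oxyl radical.

How high should the barrier be? The forecaster was given the structures, the changing bonds, the method and what was asked, and no number. It reasoned that C1 would be an unusually good donor of H1. The hydroxyl oxygen and the amide carbonyl should both stabilise the radical on C1, and the forecaster expected the carbon-hydrogen bond to be weaker than the oxygen-hydrogen bond gained. Polar effects between the hydroxyl group and the electrophilic oxyl should help further.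

Two things were thought to oppose this. The forecaster argued that the quaternary carbon next to C1 would hinder the approach of the flat oxyl. It also assumed that some binding between the partners would be lost at the transition state. The forecaster judged the barrier by weighing these factors against each other.

How far should the two bonds have changed at the saddle point? The forecaster reasoned that a step giving off energy should have a somewhat early transition state. It therefore expected C1-H1 to be stretched from its normal length and H1-O3 to stay the longer of the two.

Now for the energies. The measure is gas-phase electronic energy, from the complex of both partners. The energies and geometries come from OrbMol v2 (a neural network potential). The potential approximates ωB97M-V with def2-TZVPD. Electronic energies were corrected by a small network taught on similar steps at the potential's target DFT level.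

What does the step cost? Read from left to right, it has a reaction energy that comes to -0.8 kcal/mol between the path's two minima, the products staying together as one complex. The climb comes out as a 22.8 kcal/mol barrier, and the blind forecast of 11.0 kcal/mol for the barrier turned out 11.8 kcal/mol too low. One arrangement and conformer of the partners was followed, and a lower one may exist.

What of N9-O3, drawn as a single bond on both sides? The computed structures have N9-O3 at 1.25 Å at the path's start, an N9-O3 distance of 1.32 Å in the transition structure and an N9-O3 distance of 1.36 Å in the path's last minimum.

That leaves the two bonds to hydrogen. The breaking bond has C1-H1 measuring 1.09 Å at the path's start and a C1-H1 distance of 1.32 Å at the transition state. The guess of 1.25 Å for C1-H1 ended up 0.07 Å too short.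

The forming bond has H1-O3 at 1.24 Å at the saddle point and an H1-O3 distance of 0.98 Å at the end of the path. The blind guess of 1.30 Å for H1-O3 in the transition state ended up 0.06 Å too long. Zero-point energy is left out of the electronic energies, while a hydrogen moves in this step. A hydrogen bond that is not drawn joins a hydroxyl hydrogen that stays on its atom to a carbonyl oxygen (two bonds from N9) at all three points. A hydrogen bond that is not drawn joins the former H1 to a carbonyl oxygen (two bonds from C1) at the end.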